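`CC[C@@:6]1(c2ccc(C(C)=O)cc2)[CH2:3][C:2](=O)[O:1]1>>CC[C:6](c1ccc(C(C)=O)cc1)=[CH2:3].O=[C:2]=[O:1]`

`CC[C@@:6]1(c2cc(F)cc(F)c2)[CH2:3][C:2](=O)[O:1]1>>CC[C:6](c1cc(F)cc(F)c1)=[CH2:3].O=[C:2]=[O:1]`

The two reactions drawn here belong to one class: read from left to right, each is a loss of carbon dioxide from a beta-lactone ([2+2] cycloreversion to an alkene).

The single change between the two structures is the aryl group. The 4-acetylphenyl member carries a benzene ring with an acetyl group para to the point of attachment, and the 3,5-difluorophenyl member carries a benzene ring with a fluorine on each of the two positions meta to that point. Every other part of the two drawings is the same. Each starting material is a small cyclic ester, a four-membered ring of one oxygen and three carbons. Going round the ring, O1 is bonded to the carbonyl carbon C2, C2 to the methylene carbon C3, C3 to the quaternary carbon C6, and C6 back to O1. C6 also bears an ethyl group and the aryl group.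

In both reactions, two bonds break: C3-C2 and C6-O1. C3-C6 rises to a double bond, and O1-C2 rises to a double bond. The changed group stands directly on C6, a reacting atom. The acetyl group and the two fluorines sit further off, out on the aryl ring. Each reaction gives two products. One is carbon dioxide, made of C2, O1 and the carbonyl oxygen. The other is an alkene with a methylene end, C3, double-bonded to C6, which still holds the ethyl and aryl groups.

The numbers compared are barriers at B3LYP-D3(BJ)/def2-SVP in the gas phase; both kinds of energy rest on the geometries computed at B3LYP-D3(BJ)/def2-SVP, and the harmonic frequencies are computed there too; both members' barriers are counted from the reactant at its lowest located minimum; at 1.0 kcal/mol or less a gap counts as too close to call; to get the zero-point-corrected energy, the harmonic vibrations' zero-point energy is added to the electronic energy.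

In electronic energy, the 4-acetylphenyl member has a barrier of 32.9 kcal/mol and the 3,5-difluorophenyl member one of 34.0 kcal/mol; between the two lies a gap of 1.1 kcal/mol, the 4-acetylphenyl member being the lower.

The 4-acetylphenyl member's barrier stands at 30.9 kcal/mol and the 3,5-difluorophenyl member's at 31.8 kcal/mol in the zero-point-corrected energy: 0.9 kcal/mol apart, and so too close to call.

The barriers move by -2.0 kcal/mol for the 4-acetylphenyl member and by -2.2 kcal/mol for the 3,5-difluorophenyl member between electronic energy and the zero-point-corrected energy; the gap between the two, counted as the 3,5-difluorophenyl member's barrier less the 4-acetylphenyl member's, changes from +1.1 kcal/mol to +0.9 kcal/mol, by 0.2 kcal/mol.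

Taking the counted pairs of the class together, 196 pairs of 106 reactions, the median size of a barrier's move is 2.5 kcal/mol, that of a gap's move 0.2 kcal/mol; 0.3 kcal/mol or less is the move of eight gaps in ten; the order that is called in electronic energy, in 151 pairs, stands in the zero-point-corrected energy in 145, is turned round in none and is too close to call in 6; the count takes in this pair too.

Turning to a further pair of the class, the gap in the zero-point-corrected energy is usually found within 0.3 kcal/mol of the gap in electronic energy; against a gap's 0.2 kcal/mol, a barrier's own median move is 2.5 kcal/mol: twice as much or more; what is counted is what the change of the kind of energy does to a pair's gap, not the error of the harmonic treatment.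

This pair's own move of the gap, 0.2 kcal/mol, lies within the 0.3 kcal/mol that covers eight cases of ten; the 4-acetylphenyl member has the lower barrier in electronic energy; in the zero-point-corrected energy the two are too close to call.

How often such an estimate holds was counted on some computed cases of the class; for further cases it may hold less often.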